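The bonds to make and break come straight off the drawing, `COC(OC)[C:4]#[N+:5][CH-:9][C:6](C)=[CH2:3]>>COC(OC)[C:4]1=[N:5][CH:9]=[C:6](C)[CH2:3]1`: C4-C3 is the one bond to be made, and the drawing breaks none. Take the left side, `[CH2:3]=[C:6](C)[CH-:9][N+:5]#[C:4]C(OC)OC`, atom by atom. C4 carries the carbon with the two methoxy groups and is joined to N5, which has the formal positive charge. N5 is joined to C9, which has the formal negative charge and one hydrogen. C9 is joined to C6, and C6 bears a methyl group and the methylene end, C3. The right side, `COC(OC)[C:4]1=[N:5][CH:9]=[C:6](C)[CH2:3]1`, has a five-membered ring with one nitrogen in it, and the methyl group and the two methoxy groups stay on as substituents. Counted along the ring, the atoms run C4, N5, C9, C6, C3 and back to C4. C3 keeps its two hydrogens, and C9 keeps its one. Going from one drawing to the other, C4-N5 drops from a triple to a double bond, C9-C6 rises to a double bond and C6-C3 drops to a single bond, while the new bond C4-C3 closes the ring. The step drawn here, read from left to right, is a 1,5-electrocyclisation of a C-vinyl nitrile ylide.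

For anyone planning this ring closure, the energy has to come from a calculation. For the numbers that come, read every energy as electronic energy at B3LYP-D3(BJ)/def2-SVP in the gas phase unless the sentence names something else, and every barrier as measured from the minimum at the reactant end of the path. As for how far bonds have changed, the charges are IAO charges and the bond orders are of Wiberg's kind, in the IAO basis.

Along the computed path, C4 and C3 are the atoms to look at, and the point at 25% of the stretch of the path in which the bonds change has an electronic energy at B3LYP-D3(BJ)/def2-SVP in the gas phase of 11.5 kcal/mol above the minimum at the reactant end of the path, with 2.55 Å for C4-C3 (bond order 0.22). Where does the transition state lie? The transition state is reached at 34% of the stretch of the path in which the bonds change. Judged by how far the bond change has come at the transition state, 25% (under 40% early, over 60% late), the transition state is early; the per cent of the stretch says where it lies on the way, which is another measure. The path runs in one stage.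

How high is the barrier for a chemist who wants this ring? The climb comes out as a 12.0 kcal/mol barrier at B3LYP-D3(BJ)/def2-SVP in the gas phase, in electronic energy, above the minimum at the reactant end of the path. The second level in the calculation gives a 10.5 kcal/mol barrier at ωB97M-V/def2-TZVP//B3LYP-D3(BJ)/def2-SVP in the gas phase, in electronic energy, above the minimum at the reactant end of the path.

Where along the way does C4-C3 pass the middle of its change? C4-C3 has made half of its change by 53% of the stretch of the path in which the bonds change. C4 and C3 once again: the point at 98% of the stretch of the path in which the bonds change has an electronic energy at B3LYP-D3(BJ)/def2-SVP in the gas phase of 25.4 kcal/mol below the minimum at the reactant end of the path, with 1.66 Å for C4-C3 (bond order 0.95). Then from the point at 98% of that stretch the energy has 16.7 kcal/mol yet to fall to the minimum at the product end of the path. The step as drawn comes to a -42.1 kcal/mol reaction energy at B3LYP-D3(BJ)/def2-SVP in the gas phase, in electronic energy, between the minima at the two ends of the path. This step's reaction energy is better taken from ωB97M-V/def2-TZVP, which on the same geometries gives -50.0 kcal/mol.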